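Notes for later, aminimide step. Start at the reactant end, with `C[N+:2](C)(C)[N-:6][C:1](=[O:8])[CH2:5]CC#N`, where every bond is still as drawn. N2 carries three methyl groups and a formal plus charge. N6 stands next to it with the formal minus charge, and N6 is also bonded to the acyl carbon C1. C1 holds O8 as its carbonyl oxygen and, on its other side, the methylene carbon C5. From C5 a second methylene group leads on to the cyano group. The step as drawn is `C[N+:2](C)(C)[N-:6][C:1](=[O:8])[CH2:5]CC#N>>C[N:2](C)C.N#CC[CH2:5][N:6]=[C:1]=[O:8]`. The step drawn here, read from left to right, is a Curtius-type rearrangement of an N-acyl aminimide, the carbon group passing from the acyl carbon to nitrogen as the tertiary amine leaves.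

Now compare the two sides atom by atom. The tertiary amine `C[N:2](C)C` keeps N2 and its three methyl groups but no longer holds N6, so N6-N2 breaks. In `N#CC[CH2:5][N:6]=[C:1]=[O:8]` the chain is bonded through C5 to N6, so C5-N6 forms and C5-C1 breaks. C1 stays on N6, and C1-N6 rises to a double bond. N6, C1 and O8 stand in a row at the end of the chain. That makes one bond that forms and two that break. The cyano group and the second methylene group stay as drawn on both sides.

Now the path, and the energies with it. Here the level is B3LYP-D3(BJ)/def2-SVP in the gas phase, energies are told in electronic energy and a barrier is measured from the minimum at the reactant end of the path, save where something else is named. The bond orders are of Wiberg's kind, in the IAO basis. The path runs in one stage. The atoms to watch are C5, N6 and N2. In the calculation, once 3% of the stretch of the path in which the bonds change lies behind, the electronic energy at B3LYP-D3(BJ)/def2-SVP in the gas phase has come to 12.5 kcal/mol above the minimum at the reactant end of the path; C5-N6 measures 2.32 Å (bond order 0.03), C5-C1 measures 1.57 Å (0.91), N6-N2 measures 1.67 Å (0.82).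

Where does the transition state lie? The transition state lies at 49% of the stretch of the path in which the bonds change. How high does it stand? The path meets a barrier that comes to 37.0 kcal/mol in electronic energy above the minimum at the reactant end of the path at B3LYP-D3(BJ)/def2-SVP in the gas phase. Next to it stands a barrier that comes to 41.3 kcal/mol in electronic energy above the minimum at the reactant end of the path at ωB97M-V/def2-TZVP//B3LYP-D3(BJ)/def2-SVP in the gas phase. How far have C5-N6, C5-C1 and N6-N2 come there? Early or late is judged here by the bond orders: on average the three forming and breaking bonds have come 54% of their way at the transition state (early under 40%, late over 60%), which makes it central; the place on the way, in per cent of the stretch, is a second measure.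

Do N6-N2 and C5-N6 change together, or one after the other? Along the path N6-N2 changes before C5-N6. And where on the stretch does each of them reach the midpoint of its change? N6-N2 is half changed at 34% of the stretch of the path in which the bonds change, and C5-N6 is half changed at 60% of that stretch. What about C5-C1? C5-C1 is half changed at 48% of that stretch.

Then back to C5, N6 and N2. The calculation has it that once 74% of the stretch of the path in which the bonds change lies behind, the electronic energy at B3LYP-D3(BJ)/def2-SVP in the gas phase has come to 23.0 kcal/mol above the minimum at the reactant end of the path; C5-N6 measures 1.77 Å (bond order 0.69), C5-C1 measures 1.98 Å (0.18), N6-N2 measures 2.47 Å (0.03). At 74% of that stretch the path is not yet at its end: the energy there lies 47.3 kcal/mol above the minimum at the product end of the path. The step carries a -24.3 kcal/mol reaction energy in electronic energy between the minima at the two ends of the path at B3LYP-D3(BJ)/def2-SVP in the gas phase.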